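Two bonds have to break in `CC[C@@:7]1(c2ccc(Cl)cc2)[CH2:1][C:2](=O)[O:9]1>>CC[C:7](c1ccc(Cl)cc1)=[O:9].O=[C:2]=[CH2:1]`: C1-C7 and O9-C2. No new bond joins atoms that were apart. C1-C2 rises to a double bond, and C7-O9 rises to a double bond.

Reading the left side: C7 carries an ethyl group and a para-chlorophenyl ring, and it is joined to C1 and O9. C2 is the carbonyl carbon, joined to C1 and O9, and C1 is a methylene. So C7, C1, C2 and O9 close a four-membered ring. Cutting C1-C7 and O9-C2 splits that ring crosswise. C7 and O9 leave as the ketone, with the ethyl group and the aryl ring still on C7. C1 and C2 leave as the ketene, with the carbonyl oxygen still on C2. The step drawn here, read from left to right, is a [2+2] cycloreversion of a beta-lactone to a ketene and a carbonyl compound.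

The saddle point and the minima on both sides were optimised at B3LYP-D3(BJ)/def2-SVP, and every other level below is a single point on those geometries. Open for me: how high is the barrier at the geometry's own level? What does each other level do to that number? What reaction energy belongs to each level?

The convention for these notes: what follows is electronic energy at B3LYP-D3(BJ)/def2-SVP in the gas phase wherever nothing else is named, with each barrier counted from the reactant at its lowest located minimum.

Shifts go down ahead of the barriers themselves. My order: the two levels whose names start like the geometry's own, then the two with another functional in the name. The first of the pair keeps the basis set: in electronic energy in the gas phase, the change from B3LYP-D3(BJ)/def2-SVP to B3LYP/def2-SVP//B3LYP-D3(BJ)/def2-SVP moves the barrier, counted from the reactant at its lowest located minimum, by 0.5 kcal/mol, which counts as about the same. The second takes another basis set: in electronic energy in the gas phase, the change from B3LYP-D3(BJ)/def2-SVP to B3LYP-D3(BJ)/6-31G(d)//B3LYP-D3(BJ)/def2-SVP moves the barrier, counted from the reactant at its lowest located minimum, by 0.0 kcal/mol, which counts as about the same. Now the two with another functional, each with its own basis set. For the one that comes next in my list, in electronic energy in the gas phase, the change from B3LYP-D3(BJ)/def2-SVP to M06-2X/6-311+G(d,p)//B3LYP-D3(BJ)/def2-SVP raises the barrier, counted from the reactant at its lowest located minimum, by 6.2 kcal/mol. The list closes like this: in electronic energy in the gas phase, the change from B3LYP-D3(BJ)/def2-SVP to PBE0-D3(BJ)/def2-TZVP//B3LYP-D3(BJ)/def2-SVP raises the barrier, counted from the reactant at its lowest located minimum, by 3.6 kcal/mol.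

Now the barriers, with the geometry's own level at the head. The passage from the four-membered ring to the two products has a barrier in electronic energy above the reactant at its lowest located minimum at B3LYP-D3(BJ)/def2-SVP in the gas phase that comes to 47.8 kcal/mol. The first of the pair gives the saddle point a barrier in electronic energy above the reactant at its lowest located minimum at B3LYP/def2-SVP//B3LYP-D3(BJ)/def2-SVP in the gas phase that comes to 48.2 kcal/mol. With the other basis set, the entry is a barrier in electronic energy above the reactant at its lowest located minimum at B3LYP-D3(BJ)/6-31G(d)//B3LYP-D3(BJ)/def2-SVP in the gas phase that comes to 47.7 kcal/mol. Of the two remaining levels, the calculation has a barrier in electronic energy above the reactant at its lowest located minimum at M06-2X/6-311+G(d,p)//B3LYP-D3(BJ)/def2-SVP in the gas phase that comes to 53.9 kcal/mol. The barrier list ends with a barrier in electronic energy above the reactant at its lowest located minimum at PBE0-D3(BJ)/def2-TZVP//B3LYP-D3(BJ)/def2-SVP in the gas phase that comes to 51.3 kcal/mol.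

Now the reaction energies, in the same order, for the lactone on one side and the ketone with the ketene on the other. The geometry's own level comes to a 25.5 kcal/mol reaction energy in electronic energy between the separate, relaxed molecules of the two sides at B3LYP-D3(BJ)/def2-SVP in the gas phase. The next entry is a 19.3 kcal/mol reaction energy in electronic energy between the separate, relaxed molecules of the two sides at B3LYP/def2-SVP//B3LYP-D3(BJ)/def2-SVP in the gas phase. After it, I note a 27.0 kcal/mol reaction energy in electronic energy between the separate, relaxed molecules of the two sides at B3LYP-D3(BJ)/6-31G(d)//B3LYP-D3(BJ)/def2-SVP in the gas phase. The computed entry for the third single point is a 26.0 kcal/mol reaction energy in electronic energy between the separate, relaxed molecules of the two sides at M06-2X/6-311+G(d,p)//B3LYP-D3(BJ)/def2-SVP in the gas phase. The notes end with a 29.4 kcal/mol reaction energy in electronic energy between the separate, relaxed molecules of the two sides at PBE0-D3(BJ)/def2-TZVP//B3LYP-D3(BJ)/def2-SVP in the gas phase.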